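`N#C[C:1]1=[C:8](C#N)[C@:5]2(c3ccc(F)cc3)[CH:7]=[CH:4][C@H:11]1[CH2:9][CH2:10]2`

Find C5-C10 and C11-C9 in the step `N#C[C:1]1=[C:8](C#N)[C@:5]2(c3ccc(F)cc3)[CH:7]=[CH:4][C@H:11]1[CH2:9][CH2:10]2>>N#C[c:1]1[c:8](C#N)[c:5](-c2ccc(F)cc2)[cH:7][cH:4][cH:11]1.[CH2:9]=[CH2:10]`: those are the two bonds that have to break, and every other bond of the step joins atoms already joined on the left. The step drawn here, read from left to right, is a retro-Diels-Alder loss of an alkene from a bicyclooctadiene to an arene.

What do you have on the left? One molecule, a bicyclooctadiene with C5 and C11 as its bridgehead carbons. Three bridges of two carbons each run between them. One bridge is C8 and C1, joined by a double bond, with C8 on C5 and C1 on C11. Another is C7 and C4, also joined by a double bond, with C7 on C5 and C4 on C11. The third is C10 and C9, two methylene carbons joined by a single bond, with C10 on C5 and C9 on C11. Any two bridges make a six-membered ring with the bridgeheads, which gives three such rings.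

What do the reacting atoms bear? C1 and C8 each carry a cyano group. C5 carries a phenyl ring with fluorine para to its link, and it has no hydrogen. C11, C7 and C4 carry one hydrogen each.

Which ring stays? The one through C1, C8, C5, C7, C4 and C11. The bridge of C10 and C9 leaves as a molecule of its own, and C9-C10 rises to a double bond. In the ring that stays, C5-C8, C5-C7, C1-C11 and C11-C4 gain double-bond character, while C8-C1 and C4-C7, double on the left, become bonds of the arene.

What is new on the right? A benzene ring with cyano groups on neighbouring C1 and C8, the fluorophenyl ring on C5 beside C8, and a separate molecule of ethene.

In this class one molecule passes through the saddle point; level, geometries and harmonic frequencies: B3LYP-D3(BJ)/def2-SVP, gas phase; both barriers count from the reactant at its lowest located minimum. The energy that vibrations keep at absolute zero, the zero-point energy, differs between starting point and saddle point: that difference is added. This reaction's barrier: 28.2 kcal/mol in electronic energy, 25.5 kcal/mol with zero-point energy; the correction is -2.7 kcal/mol. 113 reactions of the class are counted: their median correction is -2.7 kcal/mol, and four of five run from -3.0 kcal/mol to -2.5 kcal/mol. Taking 2.7 kcal/mol off the electronic barrier of each of these reactions gave the one with zero-point energy to within 0.3 kcal/mol in at least four cases in five: the margin to keep. Here: 28.2 kcal/mol less 2.7 kcal/mol leaves 25.5 kcal/mol, against 25.5 kcal/mol computed: 0.0 kcal/mol apart, inside the margin.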